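The molecule is `CC(=O)N[CH2:9][C:2]#[N:1]`. C9 is a methylene carbon. On one side it carries the nitrogen of an acetamide group, on the other the carbon C2 of a cyano group, whose far end is N1. The product is `CC(=O)N[CH2:9][N+:1]#[C-:2]`, in which the same methylene carbon is attached to N1 and C2 has become the terminal atom of an isocyano group with a formal negative charge, N1 bearing the formal positive one.

Which bonds have to change? C9-C2 breaks and C9-N1 forms. Nothing else in the drawing is touched, so C9, C2 and N1 make up a ring of three atoms at the transition state.

What would one expect from the structures alone? The forecaster pictured C9 sitting over the carbon-nitrogen unit as it migrates from one end to the other. It reasoned that C9 would take on cation-like character while the two-atom unit would carry negative charge. The forecaster thought that the lone pair of the neighbouring amide nitrogen should help such a carbon, so the barrier was expected to lie under that of a bare methyl migration, which the forecaster judged to be very high.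

On the position of the saddle point, the forecaster reasoned that the isocyano product should be less stable than the cyano reactant, so the transition state would be late. On the sequence, it reasoned that C9 would have to move away from C2 and swing round toward N1, so the breaking bond should change ahead of the forming one. The forecaster expected one saddle and no plateau, that is, a path in a single stage.

Two conventions are needed for what comes next: energies are given in electronic energy at B3LYP-D3(BJ)/def2-SVP in the gas phase, unless something else is named, and a barrier is counted from the minimum at the reactant end of the path. Also, bond orders are Wiberg bond orders in the IAO basis.

How high is the climb? For this shift the calculation finds a barrier in electronic energy above the minimum at the reactant end of the path at B3LYP-D3(BJ)/def2-SVP in the gas phase that comes to 53.6 kcal/mol. Beside it stands a barrier in electronic energy above the minimum at the reactant end of the path at ωB97M-V/def2-TZVP//B3LYP-D3(BJ)/def2-SVP in the gas phase that comes to 50.5 kcal/mol. The blind forecast of 55.0 kcal/mol for the barrier in electronic energy above the minimum at the reactant end of the path at B3LYP-D3(BJ)/def2-SVP in the gas phase came out 1.4 kcal/mol too high, which counts as a hit.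

What does the three-membered arrangement look like at the top? Look at the two distances from C9 and at the bond orders that go with them: 43% into the stretch of the path in which the bonds change, the electronic energy at B3LYP-D3(BJ)/def2-SVP in the gas phase stands at 53.6 kcal/mol above the minimum at the reactant end of the path; C9-N1 is 2.07 Å long (bond order 0.31), C9-C2 is 2.01 Å long (0.40).

Where on the path is that? As to the place of the saddle point, the blind forecast that the transition state would be late does not hold: judged by how far the bond changes have come, the transition state is central.

Do the two bonds change one after the other? Now the sequence. The forecast that C9-C2 would change before C9-N1 along the path holds: along the path C9-C2 changes before C9-N1. The midpoints of the two changes locate this: C9-C2 reaches half of its change at 34% of the stretch of the path in which the bonds change, and C9-N1 reaches half of its change at 61% of that stretch.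

Is there any pause on the way? The blind forecast that the path would run in one stage holds: the path has a single stage.

What remains is the product end, where the thing to look at is how C9 stands toward N1 and toward C2, and what energy the isocyano side keeps: 98% into the stretch of the path in which the bonds change, the electronic energy at B3LYP-D3(BJ)/def2-SVP in the gas phase stands at 32.1 kcal/mol above the minimum at the reactant end of the path; C9-N1 is 1.50 Å long (bond order 0.88), C9-C2 is 2.35 Å long (0.05).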